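`C[CH:9](C)[CH2:3][C:7](=O)NN`

Put your finger on C3-C7 in `CC(C)CC(=O)NN`, and let me write the labels in for you: `C[CH:9](C)[CH2:3][C:7](=O)[NH:5]N`. What does this bond join? On one side stands C3, a methylene carbon. On the other side stands C7, the carbonyl carbon, which also holds the oxygen and N5, the inner nitrogen of the hydrazide group. One carbon along from C3 you find C9, which bears two methyl groups and a single hydrogen, H9. Keep four atoms in view: C9, H9, C3 and C7.

What changes in the opening step? In step 1 C7-H9 forms and C9-H9 and C3-C7 break. Count with me: one bond forms and two break. In the reactant this hydrogen sits on C9; in the products it sits on C7. The carbon chain is divided between the methylene group and the carbonyl group.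

Which shape do the reacting atoms take at the saddle point? They form a ring of four atoms: C9, H9, C7 and C3. The optimised geometry has 1.24 Å for C7-H9 and 1.68 Å for C9-H9 and 1.71 Å for C3-C7 at the saddle point of step 1. Beside the lengths you want a measure of bonding. Charges are IAO charges and bond orders are Wiberg bond orders in the IAO basis, at B3LYP-D3(BJ)/def2-SVP on the data set's geometries. The calculation finds C7-H9 with a bond order of 0.61 at the saddle point of step 1, C9-H9 with a bond order of 0.23 and C3-C7 with a bond order of 0.70. The fourth side of the ring is C9-C3 with a bond order of 1.12.

Now draw the product side. You get two molecules, `C=C(C)C` and `NNC=O`. With labels they are `C[C:9](C)=[CH2:3]` and `N[NH:5][CH:7]=O`. What do you read off the alkene? C9 holds two methyl groups and no hydrogen. C9-C3 rises to a double bond. In the other molecule C7 holds the oxygen, N5 and the former H9: a formyl group on a hydrazine unit. No ring has opened or closed in the drawn molecules; one chain has become two molecules.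

Before you carry any label onward, take one note on bookkeeping. One atom, one label, from the first structure to the last: that is our bookkeeping. Among like atoms of a molecule the calculations do not say which one carries a label on.

Now the second step, with these two molecules as its reactants. In step 2 C9-C7 and C3-N5 form and N5-C7 breaks. Two bonds form and one breaks. What does that mean for the alkene? Each of its two carbons takes one new partner. C9 receives the formyl carbon C7, and C3 receives the nitrogen N5. In the reactants N5 and C7 are bonded to each other; in the product they are not, and the two alkene carbons stand between them.

And the shape at the saddle point? A ring of four atoms here too: C9, C7, N5 and C3. The computed geometry shows 1.92 Å for C9-C7 and 1.99 Å for C3-N5 and 1.56 Å for N5-C7 at the saddle point of step 2. In bond orders you have C9-C7 with a bond order of 0.48, C3-N5 with a bond order of 0.44 and N5-C7 with a bond order of 0.81. The alkene bond itself appears as C9-C3 with a bond order of 1.27.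

The product is one molecule, `CC(C)(C=O)CNN`, with labels `C[C:9](C)([CH:7]=O)[CH2:3][NH:5]N`. Read it outward from C9. Its neighbours are two methyl groups, the formyl carbon C7 and the methylene carbon C3: four carbons and no hydrogen. C9-C3 drops to a single bond. C3 carries N5, and N5 carries the terminal amino nitrogen: a hydrazine unit on a methylene group. C7, with its oxygen, is an aldehyde carbon in this molecule. From the first structure to the last, by the labels: C7-H9, C9-C7 and C3-N5 are there at the end and were not at the start; C9-H9, C3-C7 and N5-C7 were there at the start and are not at the end.

What do these pictures leave open? How high each saddle point stands, and where each side stands.

The energies are electronic energies, without zero-point or thermal corrections; the level is B3LYP-D3/TZVP, the medium the gas phase; a barrier counts from the side before its step, each molecule optimised on its own. A trained classifier tied each saddle point to its reaction in the RGD1 data set, which reports no path followed from any of them at a DFT level; the energies, at B3LYP-D3/TZVP, are the set's own; bond orders and charges are ours, at B3LYP-D3(BJ)/def2-SVP on its geometries. No number here says that a molecule would take this road. Each step stands in the data set as an entry of its own, and we have laid them end to end: one entry's product side is the next entry's reactant side, and its energies in the two entries agree within 0.05 kcal/mol. Step by step, in kcal/mol from the starting molecule, a minus sign for below: barrier 93.4, saddle point 93.4, products 24.8; barrier 55.8, saddle point 80.6, product 25.8. On the last structure: the end of this chain lies 25.8 kcal/mol above the starting molecule. For the second step: step 2's barrier, 55.8 kcal/mol, is counted from the products of step 1, which lie 24.8 kcal/mol above the starting molecule: so the saddle point of step 2 lies 80.6 kcal/mol above the starting molecule. Next, the top: the highest point of this chain is the saddle point of step 1, 93.4 kcal/mol above the starting molecule. And to close: judged by electronic energy, step 1 is the slowest step of this chain: its barrier, 93.4 kcal/mol, is the largest, and it is also the largest rise to any later saddle point.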